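The question is which bonds change between the labelled atoms in the reaction `O=c1o[cH:3][c:6](C(F)(F)F)[cH:5][cH:2]1.c1ccc([C:9]#[CH:8])nc1>>O=C1O[C@H:3]2[C:6](C(F)(F)F)=[CH:5][C@@H:2]1[C:9](c1ccccn1)=[CH:8]2`, and how the barrier of this step stands among steps of its class. In the pyrone `O=c1o[cH:3][c:6](C(F)(F)F)[cH:5][cH:2]1`, C2 carries a hydrogen and is bonded to the carbonyl carbon of the lactone, while C3 carries a hydrogen and is bonded to the ring oxygen. C6, bonded to C3, carries the trifluoromethyl group, and C5, which links C6 to C2, carries a hydrogen. In the alkyne `c1ccc([C:9]#[CH:8])nc1`, C9 carries the pyridine ring, attached through the ring carbon beside the nitrogen, and C8 is the terminal carbon with its hydrogen. As drawn, from left to right, this step is a Diels-Alder reaction of a 2-pyrone with an alkyne. The pyrone takes part through the four carbons C2, C5, C6 and C3, and the alkyne through C9 and C8. Two bonds form: the new bond C2-C9 joins the carbon beside the carbonyl group to the carbon bearing the pyridine ring, and the new bond C3-C8 joins the carbon beside the ring oxygen to the terminal alkyne carbon. In the same step, C5-C6 rises to a double bond, while C2-C5 and C6-C3 each drop to a single bond. C9-C8 goes from a triple bond to a double bond. The product `O=C1O[C@@H:3]2[CH:8]=[C:9](c3ccccn3)[C@H:2]1[CH:5]=[C:6]2C(F)(F)F` has a new ring of six carbons, spanned between C2 and C3 by the intact lactone link. The trifluoromethyl group now sits on the alkene carbon C6 and the pyridine ring on the alkene carbon C9. Both barriers are electronic energies in the gas phase, counted from the separated molecules, on geometries from B3LYP-D3(BJ)/def2-SVP. From M06-2X/def2-TZVP to ωB97M-V/def2-TZVP this step's barrier goes from 21.5 kcal/mol to 21.0 kcal/mol: by -0.5 kcal/mol. For that change the class's median is -0.5 kcal/mol over 163 steps computed alike; eight of ten lie between -1.0 kcal/mol and -0.1 kcal/mol; this step lies inside that span. The class's median move, -0.5 kcal/mol, is small: what counts on a next step of this class computed alike is the allowance: the barrier at M06-2X/def2-TZVP with the median added came within 0.5 kcal/mol of the barrier at ωB97M-V/def2-TZVP in eight of ten or more of these steps. For this step the sum is 21.0 kcal/mol and the barrier at ωB97M-V/def2-TZVP 21.0 kcal/mol: 0.0 kcal/mol apart, within the allowance; with nothing added the two barriers lie 0.5 kcal/mol apart; this step is itself among the 163 steps counted.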